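`[Pd:3]([Cl:4])([C@@H:2](C(=O)OC)[CH2:5]c1ccc(cc1)-c1c2c([nH]c(c1)=O)c([N+]([O-])=O)ccc2)<-[C:1]1N(C(C)C)C=CN1C(C)C`

Both sides of this step share one frame: C2 keeps its methyl ester, C5 keeps a benzene ring, and that ring holds, para to C5, a pyridone ring fused to a second benzene ring bearing a nitro group. The pyridone nitrogen keeps its hydrogen, and the imidazole ring keeps an isopropyl group on each nitrogen. Here is the step, start to end: `[Pd:3]([Cl:4])([C@@H:2](C(=O)OC)[CH2:5]c1ccc(cc1)-c1c2c([nH]c(c1)=O)c([N+]([O-])=O)ccc2)<-[C:1]1N(C(C)C)C=CN1C(C)C>>[PdH:3]<-1(<-[CH:5](=[CH:2]1C(=O)OC)c1ccc(cc1)-c1c2cccc(c2[nH]c(c1)=O)[N+](=O)[O-])(<-[C:1]1N(C(C)C)C=CN1C(C)C)[Cl:4]`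

The step is a beta-hydride elimination at palladium. An arrow in the drawing shows a ligand atom that lends electrons to the metal, and arrows from neighbouring carbons stand for one side-on hold. A neural network potential named OrbMol v2 provided energies and geometries. At the start Pd3 bears a diisopropyl imidazolylidene carbene and chloride. As drawn, Pd3-H5 forms, and C5-H5 breaks; C5 joins Pd3 as part of the bound alkene. This is a single step of the cycle, from a complex taken as already formed.

What does the drawing leave open? Does the migrating hydrogen already touch the metal before the step begins? At the start H5 and C5 are held by Pd3 in an agostic contact, which the drawing does not show. Which groups face each other across the metal? At the start C2 stands across Pd3 from C1, at the end the former H5 from Cl4, and no rearranged form was computed. How do the ester and the aryl group lie on the new alkene? The bound alkene ends with its two groups on opposite sides of the double bond.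

Now the three points, one bond at a time. How far does the hydrogen travel from carbon? In the first minimum C5-H5 is 1.24 Å, at the transition state 1.63 Å. Has it reached the metal by the transition state? Pd3-H5 is 1.56 Å at the saddle and 1.53 Å in the second minimum. Does C5 stay on the metal while giving up its hydrogen? Pd3-C5 is 2.25 Å in the first minimum and 2.20 Å at the saddle. What does C2 do, the carbon that starts as the alkyl link to the metal? Pd3-C2 passes from 2.05 Å through 2.13 Å at the transition state to 2.24 Å. Does the link between the two carbons turn into the alkene? In the first minimum C2-C5 is 1.48 Å, at the transition state 1.42 Å, in the second minimum 1.37 Å. Do the other two ligands feel any of this? Pd3-Cl4 is 2.31 Å in the first minimum, 2.36 Å at the transition state and 2.42 Å in the second minimum. Pd3-C1 is 2.06 Å in the first minimum, 2.04 Å in the transition structure and 2.00 Å in the second minimum.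

Now the energies. OrbMol v2 aims to copy ωB97M-V/def2-TZVPD, and a small network trained at this level on similar steps corrected its electronic energies. The electronic energies contain no zero-point energy, while a hydrogen moves in this step. Barriers start from the first minimum, in gas-phase electronic energy, if nothing else is said. This step has a barrier that comes to 1.8 kcal/mol in electronic energy. One starting conformer stands behind the barrier. Counted from the start, the final form is 6.0 kcal/mol lower in electronic energy. The thermal terms come from the uncorrected potential. Those terms give a free energy barrier of 1.7 kcal/mol at 298 K and one atmosphere (Grimme's treatment of low modes). In free energy at 298 K the end lies at -5.2 kcal/mol against the start. How much weight can these barriers carry? In one direction, forward or back, the barrier lies near the method's error.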